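Bonds that change in `C[C:7](=[CH:3]\O)/[C:5](O)=[CH:2]\N>>C[C:7]1=[C:5](O)[CH:2](N)[CH:3]1O`: C3-C2 forms, and that is the one new sigma bond. C5-C2 drops to a single bond, C7-C3 drops to a single bond, and C5-C7 rises to a double bond. Nothing breaks outright.

Reading the open-chain reactant `C[C:7](=[CH:3]\O)/[C:5](O)=[CH:2]\N`: C3 and C2 are the two chain ends. C3 carries a hydroxyl group, C2 carries the amino group. The inner carbons are C7, which bears the methyl group, and C5, which bears the other hydroxyl group. Joining C3 to C2 closes a ring through C7 and C5, and the product `C[C:7]1=[C:5](O)[CH:2](N)[CH:3]1O` is a cyclobutene with every substituent still on the carbon where it started. At the saddle point the reacting atoms form a ring of four atoms, namely C2, C5, C7 and C3.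

Note to self on how the energies were obtained. The saddle point and the minima on both sides were optimised at B3LYP-D3(BJ)/def2-SVP, and the other levels are single points on those structures.

Questions I want answered here. How high is the climb at the geometry's own level? What do the other levels give for the same climb? What is the energy balance between the two ends of the path? By how much does the barrier move on going to each other level?

Convention for these notes: what follows is electronic energy at B3LYP-D3(BJ)/def2-SVP in the gas phase wherever nothing else is named, with each barrier counted from the minimum at the reactant end of the path.

For the barriers, with the saddle point and the minima on both sides kept as optimised at B3LYP-D3(BJ)/def2-SVP, the barrier in electronic energy above the minimum at the reactant end of the path in the gas phase comes to 35.8 kcal/mol at B3LYP/def2-SVP, 38.3 kcal/mol at M06-2X/def2-TZVP and 35.5 kcal/mol at B3LYP-D3(BJ)/def2-SVP.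

Now the reaction energies, one level per line of thought. At the geometry's own level the calculation gives a reaction energy of 4.3 kcal/mol in electronic energy between the minima at the two ends of the path at B3LYP-D3(BJ)/def2-SVP in the gas phase. Leaving the functional and basis set as they are but taking away the correction term, the calculation gives a reaction energy of 4.0 kcal/mol in electronic energy between the minima at the two ends of the path at B3LYP/def2-SVP//B3LYP-D3(BJ)/def2-SVP in the gas phase. With the other functional and basis set the calculation gives a reaction energy of 2.4 kcal/mol in electronic energy between the minima at the two ends of the path at M06-2X/def2-TZVP//B3LYP-D3(BJ)/def2-SVP in the gas phase.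

Then the shifts of the barrier against the geometry's own level, same order of levels. According to the calculation, going from B3LYP-D3(BJ)/def2-SVP to B3LYP/def2-SVP//B3LYP-D3(BJ)/def2-SVP, in electronic energy in the gas phase, moves the barrier, counted from the minimum at the reactant end of the path, by 0.3 kcal/mol, which counts as about the same. For the other functional, the calculation says that going from B3LYP-D3(BJ)/def2-SVP to M06-2X/def2-TZVP//B3LYP-D3(BJ)/def2-SVP, in electronic energy in the gas phase, raises the barrier, counted from the minimum at the reactant end of the path, by 2.8 kcal/mol.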